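How far along its path does the saddle point lie in `FC(F)(F)[C@@H]1C[C@@H:2]2[N:7]=[N:4][C@H:8]1[CH:6]=[N:9]2>>FC(F)(F)[C@@H]1C[CH:2]=[N:9][CH:6]=[CH:8]1.[N:4]#[N:7]`, and does this step go with its class?

Start with the bonds that have to change: C8-N4 breaks and N7-C2 breaks, and no bond forms between atoms that were apart. Now look at what carries those bonds. The reactant `FC(F)(F)[C@@H]1C[C@H:2]2[N:9]=[CH:6][C@@H:8]1[N:4]=[N:7]2` is a bicycle with C2 and C8 as its bridgeheads. Three bridges of two atoms each join these bridgeheads. One is the pair N7 and N4, doubly bonded to each other. One is the pair C6 and N9, also doubly bonded, with C6 on C8 and N9 on C2. The third is a pair of saturated carbons: a methylene carbon on C2, and on C8 a ring carbon that carries the trifluoromethyl group. The products are `FC(F)(F)[C@H]1C=CN=CC1` and dinitrogen, `N#N`. As drawn, from left to right, this step is a retro-Diels-Alder loss of dinitrogen from the bicyclic adduct of an azine and an alkene.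

Let us walk round the atoms and do the bookkeeping from the drawing. N4 and N7 leave as one molecule, and the N4-N7 bond rises to a triple bond. With C8-N4 broken, C8-C6 rises to a double bond. N9-C6 drops to a single bond. With N7-C2 broken, C2-N9 rises to a double bond. What stays behind is a ring of six atoms: C2, N9, C6, C8, the carbon with the trifluoromethyl group, and the methylene carbon. N9 is its one nitrogen, and the drawn double bonds of that ring stand on either side of the single bond between N9 and C6.

Next, see what the reacting atoms bear. C2 carries one hydrogen, and its carbon neighbour is the methylene group. C8 carries one hydrogen, and its saturated neighbour is the carbon with the trifluoromethyl group, so that group stands one atom away from C8. C6 carries one hydrogen, and N9 carries none. The carbon with the trifluoromethyl group keeps its hydrogen and its group in the product, where it stands between C8 and the methylene carbon.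

Energies are electronic, at B3LYP-D3(BJ)/def2-SVP in the gas phase, counted from the minimum at the reactant end of the path; how far a bond has come means the share made of its change in Wiberg bond order between the path's two ends. The step has a barrier of 7.7 kcal/mol and a reaction energy of -35.1 kcal/mol. The saddle point has C8-N4 at 1.88 Å (bond order 0.55) and N7-C2 at 1.78 Å (bond order 0.60). On the mean the two breaking bonds have come 39% of their way at the saddle point; the 376 steps of its class computed alike show a median of 39%, eight of ten between 36% and 42%: this step lies inside that span. Up to a reaction energy of -35.3 kcal/mol, their median, these steps make up the more downhill half, with saddle points at a median of 38%; the other half at 39%: within a point of each other: in this class the two halves do not part; this step is of the less downhill half. Three classes, computed alike and ordered by their median reaction energies, each with that median and, behind it, the median of how far the bonds have come at its saddle points: this step's own class, 376 steps: -35.3 kcal/mol, 39%; 198 steps of the kind a transfer of two hydrogens from formic acid to a carbonyl group, drawn as one step: -17.6 kcal/mol, 42%; 47 steps of the kind an addition of a carboxylic acid to a carbodiimide over a ring of six, giving the O-acylisourea: -5.9 kcal/mol, 48%. In this step's class the bonds have come within 3 points of the class's median in eight of ten or more of the steps: so much to allow for on a next step of the class.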